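`CC(C)/[CH:8]=[S+:7]/[O-:4].C[C:3](C(=O)C(F)(F)F)=[CH2:1]`

How high is the barrier of this ring closure, and how far does it differ from one calculation to the next?

Start with the ring of five reacting atoms in which the bonds change at the saddle point: C8, S7, O4, C3 and C1, in the reaction `CC(C)/[CH:8]=[S+:7]/[O-:4].C[C:3](C(=O)C(F)(F)F)=[CH2:1]>>CC(C)[C@H:8]1[S:7][O:4][C@:3](C)(C(=O)C(F)(F)F)[CH2:1]1`. Take the two partners in turn. On the left stands `CC(C)/[CH:8]=[S+:7]/[O-:4]`: C8 carries an isopropyl group and one hydrogen and is drawn doubly bonded to S7, and S7 carries O4. As drawn, S7 bears a formal positive charge and O4 a formal negative charge, and the chain of three atoms has one end at C8 and the other at O4. The second partner is `[CH2:1]=[C:3](C)C(=O)C(F)(F)F`: C1 is a methylene end, doubly bonded to C3, and C3 carries a methyl group and a carbonyl group whose carbon bears a trifluoromethyl group.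

Now read across the arrow. The chain has two ends and the double bond has two ends, and the labels pair them: C8 meets C1, and O4 meets C3. C8-C1 forms and O4-C3 forms, so two bonds form. C8-S7 drops to a single bond, and C1-C3 drops to a single bond. Nothing breaks: every atom of both partners stays in `CC(C)[C@@H:8]1[CH2:1][C@@:3](C)(C(=O)C(F)(F)F)[O:4][S:7]1`, one cyclic molecule. In it, C8 carries the isopropyl group, its hydrogen, S7 and C1, while C3 carries the methyl group, the carbonyl group, O4 and C1. C1 is now a methylene link between C8 and C3, and the formal charges on S7 and O4 are gone as drawn. The saddle point of this step is exo, with the carbonyl group s-trans to the reacting C1-C3 double bond. Next comes the height of this saddle point.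

Energies are electronic, at B3LYP-D3(BJ)/def2-SVP; the barrier is counted from the complex of the two partners; each number in a solvent rests on single points at the gas-phase geometries and is set against the gas phase; 0.5 kcal/mol or less counts as about the same. The calculation gives this step a barrier of 11.3 kcal/mol in the gas phase. In acetonitrile the conductor-like model lowers the barrier by 0.3 kcal/mol and SMD lowers it by 0.7 kcal/mol: the first counts as about the same as in the gas phase. In toluene the conductor-like model lowers the barrier by 0.2 kcal/mol and SMD lowers it by 0.3 kcal/mol: both count as about the same as in the gas phase. In the conductor-like model the barrier comes out about the same in acetonitrile and in toluene: 0.1 kcal/mol apart. Charges are IAO charges. The labelled atoms are C8, S7 and O4 of the sulfur partner and C1 and C3 of the ketone partner; at them C8-C1 and O4-C3 form, and C8-S7 and C1-C3 each drop to a single bond. The labelled atoms bear 0.33 e less charge, whatever its sign, at the transition state than at the reactant end of the path. Of every 100 steps computed alike whose labelled atoms bear over 0.10 e less charge, signs aside, at the transition state, acetonitrile in the conductor-like model lowers the barrier in 30, leaves it about the same in 35 and raises it in 35: this step is one of the 35 with about the same barrier; in SMD acetonitrile lowers this step's barrier. With the geometries unchanged, a better level, ωB97M-V/def2-TZVP, gives this step a gas-phase barrier of 19.6 kcal/mol.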